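Look at what sits on the reacting atoms in `CC[C:8]#[N+:9][CH-:3][C:1](C1CC1)=[O:6]>>CC[c:8]1[n:9][cH:3][c:1](C2CC2)[o:6]1`. C8 carries an ethyl group and is triply bonded to N9, which bears the formal positive charge. C3, next to N9, carries one hydrogen and the formal negative charge. C1 carries a cyclopropyl group and the carbonyl oxygen O6. What has to change? C8-O6 forms, C8-N9 drops to a double bond, C1-O6 drops to a single bond, and C3-C1 rises to a double bond. The product is drawn with a five-membered ring. As drawn, from left to right, this step is a ring closure of a C-acyl nitrile ylide to an oxazole.

You find the saddle point and the minima on both sides optimised at B3LYP-D3(BJ)/def2-SVP, and every other level you meet in this case is a single point on those structures. So two questions are open. How high is the barrier to closing C8-O6? And how far does that number differ from one level to the next?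

Energies are given in electronic energy at B3LYP-D3(BJ)/def2-SVP in the gas phase and a barrier is counted from the reactant at its lowest located minimum, unless something else is named. For this ring closure the calculation gives a 2.0 kcal/mol barrier in electronic energy above the reactant at its lowest located minimum at B3LYP-D3(BJ)/def2-SVP in the gas phase. Across the whole step you then have a reaction energy that comes to -37.1 kcal/mol in electronic energy between the reactant and the product, each at its lowest located minimum at B3LYP-D3(BJ)/def2-SVP in the gas phase.

Now the single points, taken name by name. What does the first one give you? You get a 2.3 kcal/mol barrier in electronic energy above the reactant at its lowest located minimum at B3LYP/6-31G(d)//B3LYP-D3(BJ)/def2-SVP in the gas phase. For the whole step, you read a reaction energy that comes to -38.7 kcal/mol in electronic energy between the reactant and the product, each at its lowest located minimum at B3LYP/6-31G(d)//B3LYP-D3(BJ)/def2-SVP in the gas phase. Set against B3LYP-D3(BJ)/def2-SVP, B3LYP/6-31G(d)//B3LYP-D3(BJ)/def2-SVP moves the barrier, counted from the reactant at its lowest located minimum, by 0.3 kcal/mol: the two values count as about the same; both barriers are in electronic energy in the gas phase.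

Change the name again, and what do you see? The ring closure now costs a 2.0 kcal/mol barrier in electronic energy above the reactant at its lowest located minimum at PBE0-D3(BJ)/def2-SVP//B3LYP-D3(BJ)/def2-SVP in the gas phase. The step as a whole comes with a reaction energy that comes to -43.1 kcal/mol in electronic energy between the reactant and the product, each at its lowest located minimum at PBE0-D3(BJ)/def2-SVP//B3LYP-D3(BJ)/def2-SVP in the gas phase. Set against B3LYP-D3(BJ)/def2-SVP, PBE0-D3(BJ)/def2-SVP//B3LYP-D3(BJ)/def2-SVP moves the barrier, counted from the reactant at its lowest located minimum, by 0.0 kcal/mol: the two values count as about the same; both barriers are in electronic energy in the gas phase.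

Three levels remain, and they share one name and differ in basis set. Begin with the one on def2-SVP, the basis set of the geometry's own level. There you find a 2.0 kcal/mol barrier in electronic energy above the reactant at its lowest located minimum at ωB97X-D/def2-SVP//B3LYP-D3(BJ)/def2-SVP in the gas phase. Beside it stands a reaction energy that comes to -44.1 kcal/mol in electronic energy between the reactant and the product, each at its lowest located minimum at ωB97X-D/def2-SVP//B3LYP-D3(BJ)/def2-SVP in the gas phase. Set against B3LYP-D3(BJ)/def2-SVP, ωB97X-D/def2-SVP//B3LYP-D3(BJ)/def2-SVP moves the barrier, counted from the reactant at its lowest located minimum, by 0.0 kcal/mol: the two values count as about the same; both barriers are in electronic energy in the gas phase.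

And the next basis set? The ring closure shows a 1.9 kcal/mol barrier in electronic energy above the reactant at its lowest located minimum at ωB97X-D/6-311+G(d,p)//B3LYP-D3(BJ)/def2-SVP in the gas phase. The whole step shows a reaction energy that comes to -42.1 kcal/mol in electronic energy between the reactant and the product, each at its lowest located minimum at ωB97X-D/6-311+G(d,p)//B3LYP-D3(BJ)/def2-SVP in the gas phase. Set against B3LYP-D3(BJ)/def2-SVP, ωB97X-D/6-311+G(d,p)//B3LYP-D3(BJ)/def2-SVP moves the barrier, counted from the reactant at its lowest located minimum, by 0.1 kcal/mol: the two values count as about the same; both barriers are in electronic energy in the gas phase.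

One level is left. Its ring closure has a 2.2 kcal/mol barrier in electronic energy above the reactant at its lowest located minimum at ωB97X-D/def2-TZVP//B3LYP-D3(BJ)/def2-SVP in the gas phase. Its whole step has a reaction energy that comes to -42.6 kcal/mol in electronic energy between the reactant and the product, each at its lowest located minimum at ωB97X-D/def2-TZVP//B3LYP-D3(BJ)/def2-SVP in the gas phase. Set against B3LYP-D3(BJ)/def2-SVP, ωB97X-D/def2-TZVP//B3LYP-D3(BJ)/def2-SVP moves the barrier, counted from the reactant at its lowest located minimum, by 0.2 kcal/mol: the two values count as about the same; both barriers are in electronic energy in the gas phase.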